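`C[C:4](C)([S@+:1]([CH2-:7])[c:6]1ccc([N+](=O)[O-])cc1)[CH3:3]`

Sulfur S1 bears three groups: the methylene carbon C7, which carries the formal negative charge; the tert-butyl group, bonded through its quaternary carbon C4; and an aryl ring, bonded through C6, with a nitro group para to C6. S1 itself carries the formal positive charge and is a stereocentre as drawn, so the two opposite charges stand on neighbouring atoms. C4 bears two methyl groups beside the methyl carbon C3, and C3 holds H3 and two other hydrogens.

What is the step as a whole? The reaction as drawn is `C[C:4](C)([S@+:1]([CH2-:7])[c:6]1ccc([N+](=O)[O-])cc1)[CH3:3]>>O=[N+]([O-])c1cc[c:6]([S:1][CH3:7])cc1.C[C:4](C)=[CH2:3]`.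

The step drawn here, read from left to right, is an alpha',beta elimination of a free sulfonium ylide over five centres, the ylide carbon taking the beta hydrogen, giving an alkene and a sulfide.

Where does the hydrogen go? H3 leaves C3 for C7: H3-C3 breaks and H3-C7 forms. C3 and C7 share no bond in the reactant; the chain between them runs through C4 and S1.

What becomes of the link to sulfur? C4-S1 breaks, and the four carbons of the tert-butyl group leave S1 as one molecule. C3-C4 rises to a double bond.

What is new in the products? The sulfide `[CH3:7][S:1][c:6]1ccc([N+](=O)[O-])cc1` has a methyl group on S1, made of C7 and H3, and neither S1 nor C7 carries a formal charge. The alkene `[CH2:3]=[C:4](C)C` has the new double bond C3-C4, with a methylene end at C3 and two methyl groups on C4.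

Gas phase, electronic energies, barriers from the reactant at its lowest located minimum; the geometries come from B3LYP-D3(BJ)/def2-SVP.

Between B3LYP-D3(BJ)/def2-SVP and B3LYP-D3(BJ)/def2-TZVP this step's barrier moves by +3.3 kcal/mol: from 8.9 kcal/mol to 12.2 kcal/mol. In its class the 62 steps computed alike have a median move of +3.5 kcal/mol; eight of ten are found in the span from +3.1 kcal/mol to +4.0 kcal/mol: this step lies inside that span. Take the barrier at B3LYP-D3(BJ)/def2-SVP of a next step computed alike and add the median of its class; the barrier at B3LYP-D3(BJ)/def2-TZVP should lie within 0.5 kcal/mol of that: among the steps counted the allowance covered eight of ten or more. Taken as it is, this step's barrier at B3LYP-D3(BJ)/def2-SVP misses the one at B3LYP-D3(BJ)/def2-TZVP by 3.3 kcal/mol; once the median is added the distance is 0.2 kcal/mol (the sum: 12.4 kcal/mol): within the allowance. This step belongs to the 62 steps counted. With the geometries unchanged, a better level, ωB97M-V/def2-TZVP, gives this step a barrier of 20.0 kcal/mol.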